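Student: My notes quote several barriers for this one cycloaddition; which of them is "the barrier"?

Tutor: Begin with the bonds. In `[CH:3]#[N+:4][NH-:1].C/[CH:5]=[CH:6]/C=O>>C[C@H:5]1[NH:1][N:4]=[CH:3][C@@H:6]1C=O` two new bonds are needed: C3-C6 forms and N1-C5 forms. Within `[CH:3]#[N+:4][NH-:1]` the bond C3-N4 drops to a double bond, and within `C/[CH:5]=[CH:6]/C=O` the bond C6-C5 drops to a single bond. The product `C[C@H:5]1[NH:1][N:4]=[CH:3][C@@H:6]1C=O` holds a ring of five atoms as drawn, with the methyl group on C5 and the aldehyde group on C6. There is one saddle point. How high does it lie, in which kind of energy, and counted from where?

A convention has to come before any number: barriers are counted from the separated molecules; unless something else is named they are given in electronic energy, in the gas phase, at ωB97M-V/def2-TZVP//B3LYP-D3(BJ)/def2-SVP. With that convention the calculation finds a barrier of 5.9 kcal/mol in electronic energy above the separated molecules at ωB97M-V/def2-TZVP//B3LYP-D3(BJ)/def2-SVP in the gas phase.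

Now change the kind of energy and keep everything else. With the vibrational ground level included, the same saddle point has a barrier of 7.3 kcal/mol in electronic energy with zero-point energy above the separated molecules at ωB97M-V/def2-TZVP//B3LYP-D3(BJ)/def2-SVP in the gas phase. The thermal terms then lead to a barrier of 6.6 kcal/mol in enthalpy above the separated molecules at ωB97M-V/def2-TZVP//B3LYP-D3(BJ)/def2-SVP in the gas phase. The next kind of energy yields a barrier of 18.8 kcal/mol in free energy (harmonic, 1 atm) above the separated molecules at ωB97M-V/def2-TZVP//B3LYP-D3(BJ)/def2-SVP in the gas phase. As for the size of that step, going from electronic energy to free energy (harmonic, 1 atm) at B3LYP-D3(BJ)/def2-SVP in the gas phase raises the barrier, counted from the separated molecules, by 12.9 kcal/mol.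

What happens to the soft vibrations? In the treatment after Grimme, the entropy of each vibration is placed between that of a harmonic oscillator and that of a free rotor, closer to the rotor the softer the vibration is, while zero-point energy and enthalpy stay harmonic. Handled this way, the step has a barrier of 19.0 kcal/mol in free energy (low modes after Grimme, 1 atm) above the separated molecules at ωB97M-V/def2-TZVP//B3LYP-D3(BJ)/def2-SVP in the gas phase. Changing the standard state as well leaves a barrier of 17.1 kcal/mol in free energy (low modes after Grimme, 1 M) above the separated molecules at ωB97M-V/def2-TZVP//B3LYP-D3(BJ)/def2-SVP in the gas phase.

The other question is the starting point of the count. From where else can the climb be counted? The computed climb is then a barrier of 11.5 kcal/mol in electronic energy above the complex of the two partners at ωB97M-V/def2-TZVP//B3LYP-D3(BJ)/def2-SVP in the gas phase. From the same zero the result is a barrier of 14.0 kcal/mol in free energy (harmonic, 1 atm) above the complex of the two partners at ωB97M-V/def2-TZVP//B3LYP-D3(BJ)/def2-SVP in the gas phase. How far apart do the two zeros lie? At the level of the geometry, counted from the complex of the two partners the barrier in electronic energy at B3LYP-D3(BJ)/def2-SVP in the gas phase is 8.2 kcal/mol higher than counted from the separated molecules. One caution: in a basis of this size each partner borrows the other's basis functions once the two are close, which lowers the complex and the transition state by a few kcal/mol against the separated molecules (basis-set superposition).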